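`F[C:8]([CH:9]=[CH2:7])=[CH2:3].CN1C(=O)[CH:5]=[CH:1]C1=O>>CN1C(=O)[C@H:5]2[CH2:7][CH:9]=[C:8](F)[CH2:3][C@H:1]2C1=O`

`C[C:8]([CH:9]=[CH2:7])=[CH2:3].CN1C(=O)[CH:5]=[CH:1]C1=O>>CN1C(=O)[C@@H:5]2[CH2:7][CH:9]=[C:8](C)[CH2:3][C@@H:1]2C1=O`

The two reactions shown share their class: either one, taken from left to right as drawn, is a Diels-Alder reaction.

The fluoro member and the methyl member share one left-hand molecule, a five-membered cyclic imide with a methyl group on nitrogen and the double bond C5-C1 in its ring. Beside it, each member has a diene, the four-carbon chain C3, C8, C9, C7, drawn with double bonds at C8-C3 and C7-C9. On the right-hand side of each reaction stands one molecule, a bicyclic imide. It holds two bonds that the left-hand side lacks: C7-C5 forms and C3-C1 forms, closing a ring of six carbon atoms that shares C5 and C1 with the imide ring. C7-C9, C8-C3 and C5-C1 each drops to a single bond. C9-C8 rises to a double bond. The one group changed from member to member stands on C8: a fluoro group in the fluoro member, a methyl group in the methyl member. On the left-hand side, C8 is an inner carbon of the diene, and the group sits on this atom whose bonds change, next to C3. On the right-hand side, the group sits on C8 as a carbon of the ring double bond, again next to C3, which now carries the new bond to C1.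

Both reaction energies are defined alike: the difference between the separate, relaxed molecules of the two sides, with the left-hand side subtracted; reactants and products keep the structures optimised at B3LYP-D3(BJ)/def2-SVP, at whichever level their energy is computed; the reaction energies compared are electronic ones, for the gas phase; reaction energies are ranked with their signs, the more negative being the lower, and not ranked at 1.0 kcal/mol or less apart.

The fluoro member has a reaction energy of -47.8 kcal/mol at M06-2X/def2-TZVP, the methyl member one of -49.7 kcal/mol, so that the methyl member lies 1.9 kcal/mol lower.

At ωB97M-V/def2-TZVP, -50.2 kcal/mol is computed as the reaction energy of the fluoro member, -52.2 kcal/mol as that of the methyl member: the methyl member is lower in reaction energy by 2.0 kcal/mol.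

The difference, the methyl member's reaction energy less the fluoro member's, is itself a reaction energy: that of a formal exchange, the methyl member's reaction run forwards and the fluoro member's run backwards.

On going from M06-2X/def2-TZVP to ωB97M-V/def2-TZVP the reaction energy of the fluoro member shifts by -2.4 kcal/mol, the one of the methyl member by -2.5 kcal/mol; that takes the difference from -1.9 kcal/mol to -2.0 kcal/mol: a change of 0.1 kcal/mol.

In this class, where 3,579 pairs of 3,823 reactions are counted, the median sizes are 2.6 kcal/mol for the shift of a reaction energy and 0.2 kcal/mol for the change of a difference; in eight pairs out of ten the change stays at 0.4 kcal/mol or less; for the 2,149 pairs that can be ranked at M06-2X/def2-TZVP, the ranking at ωB97M-V/def2-TZVP is the same in 2,058, reversed in none and too close to call in 91; this pair is part of that count.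

Given a further pair from this class, the difference at M06-2X/def2-TZVP is kept as the estimate at ωB97M-V/def2-TZVP, with 0.4 kcal/mol either way covering eight cases out of ten; the ranking is kept in 2,058 of 2,149 ranked pairs; for a single reaction energy the median shift is 2.6 kcal/mol, two times the difference's 0.2 kcal/mol or more; whether either level is right in itself, these counts do not say.

Carried over unchanged, this pair's difference would be off by 0.1 kcal/mol, within the 0.4 kcal/mol allowed; and the methyl member keeps the lower reaction energy from M06-2X/def2-TZVP to ωB97M-V/def2-TZVP.

How often such an estimate holds was counted on some computed cases of the class; for further cases it may hold less often.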